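The ring of atoms in which the bonds change runs through both partners of this step: `C[C:8]([CH:2]=[CH2:4])=[CH2:1].Brc1ccc(C[CH:7]=[O:6])cc1>>C[C:8]1=[CH:2][CH2:4][C@H:7](Cc2ccc(Br)cc2)[O:6][CH2:1]1`. At the saddle point the reacting atoms form a ring, C4, C2, C8, C1, O6 and C7, and the transition state is endo. As drawn, from left to right, this step is a hetero-Diels-Alder reaction of a diene with a heterodienophile.

What happens to the bonds in that ring? The diene `[CH2:4]=[CH:2][C:8](=[CH2:1])C` carries its methyl group on C8, and C1 and C4 are its methylene ends. The aldehyde `[O:6]=[CH:7]Cc1ccc(Br)cc1` has C7 double-bonded to O6, and C7 also carries a benzyl group with bromine on its ring. Two bonds form, C4-C7 and C1-O6. C2-C8 rises to a double bond. C4-C2 drops to a single bond, C8-C1 drops to a single bond, and C7-O6 drops to a single bond. The methyl group stays on C8 and the benzyl group on C7.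

Where does the saddle point come from? The saddle point and the minima on both sides were optimised at B3LYP-D3(BJ)/def2-SVP in the gas phase. Each other level here is a single point on those geometries. What does each of those levels do to the barrier, and how high is the barrier at each? What follows is electronic energy at B3LYP-D3(BJ)/def2-SVP in the gas phase, with each barrier counted from the separated molecules, wherever nothing else is named.

What does B3LYP/6-31G(d) do to the barrier? Set against B3LYP-D3(BJ)/def2-SVP, B3LYP/6-31G(d)//B3LYP-D3(BJ)/def2-SVP raises the barrier, counted from the separated molecules, by 11.0 kcal/mol; both barriers are in electronic energy in the gas phase.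

What does B3LYP-D3(BJ)/6-31G(d) do to it? Set against B3LYP-D3(BJ)/def2-SVP, B3LYP-D3(BJ)/6-31G(d)//B3LYP-D3(BJ)/def2-SVP lowers the barrier, counted from the separated molecules, by 1.2 kcal/mol; both barriers are in electronic energy in the gas phase.

And B3LYP-D3(BJ)/def2-TZVP, on the same structures? Set against B3LYP-D3(BJ)/def2-SVP, B3LYP-D3(BJ)/def2-TZVP//B3LYP-D3(BJ)/def2-SVP raises the barrier, counted from the separated molecules, by 4.5 kcal/mol; both barriers are in electronic energy in the gas phase.

What remains is the other functional, PBE0-D3(BJ)/def2-SVP. Set against B3LYP-D3(BJ)/def2-SVP, PBE0-D3(BJ)/def2-SVP//B3LYP-D3(BJ)/def2-SVP lowers the barrier, counted from the separated molecules, by 1.6 kcal/mol; both barriers are in electronic energy in the gas phase.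

With the shifts told, how high does the barrier stand at each level? In the calculation, the barrier in electronic energy above the separated molecules in the gas phase, always with the saddle point and the minima on both sides as optimised at B3LYP-D3(BJ)/def2-SVP, comes to 17.0 kcal/mol at B3LYP-D3(BJ)/def2-SVP, 28.0 kcal/mol at B3LYP/6-31G(d), 15.8 kcal/mol at B3LYP-D3(BJ)/6-31G(d), 21.5 kcal/mol at B3LYP-D3(BJ)/def2-TZVP and 15.4 kcal/mol at PBE0-D3(BJ)/def2-SVP.

What separates the two sides of the step, the two starting molecules and the product? Now the reaction energies, in the same order of levels. The geometry's own level comes first, and the step carries a -29.4 kcal/mol reaction energy between the separate, relaxed molecules of the two sides, in electronic energy at B3LYP-D3(BJ)/def2-SVP in the gas phase. Beside it stands a -23.6 kcal/mol reaction energy between the separate, relaxed molecules of the two sides, in electronic energy at B3LYP/6-31G(d)//B3LYP-D3(BJ)/def2-SVP in the gas phase. Next comes a -29.5 kcal/mol reaction energy between the separate, relaxed molecules of the two sides, in electronic energy at B3LYP-D3(BJ)/6-31G(d)//B3LYP-D3(BJ)/def2-SVP in the gas phase. The calculation then has a -22.5 kcal/mol reaction energy between the separate, relaxed molecules of the two sides, in electronic energy at B3LYP-D3(BJ)/def2-TZVP//B3LYP-D3(BJ)/def2-SVP in the gas phase. The list closes with a -38.1 kcal/mol reaction energy between the separate, relaxed molecules of the two sides, in electronic energy at PBE0-D3(BJ)/def2-SVP//B3LYP-D3(BJ)/def2-SVP in the gas phase. Outside that comparison, ωB97M-V/def2-TZVP, which benchmarks usually find more accurate, gives this step a barrier of 24.0 kcal/mol and a reaction energy of -29.7 kcal/mol on the same geometries.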